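At the reactant end of the path stands the open alpha-diazoimine, and the reaction as drawn is `COC(=O)[C:6](/[CH:9]=[N:1]/c1ccoc1)=[N+:5]=[N-:2]>>COC(=O)[c:6]1[cH:9][n:1](-c2ccoc2)[n:2][n:5]1`. The step drawn here, read from left to right, is a ring closure of an alpha-diazoimine to a 1,2,3-triazole.

Read the left side atom by atom. C6 carries the ester group and is bonded to C9 and to N5. C9 carries one hydrogen and is double-bonded to N1. N1 carries the furan ring. N5 is double-bonded to C6 and to N2, with the formal positive charge on N5 and the formal negative charge on N2. The atoms run N1, C9, C6, N5, N2 along the chain, so both ends of this run are nitrogen.

The right side holds a five-membered ring with three nitrogens and two carbons. The ester group is on C6, the furan ring is on N1, and the hydrogen is on C9. Closing that ring takes one new bond between the two ends of the run: N1-N2 forms. C9-C6, drawn single on the left, gains double-bond character. N1-C9, drawn double on the left, drops to a single bond, and so does C6-N5. N5-N2 links the two nitrogens of the diazo unit on the left and two ring atoms on the right.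

The bond to watch is N1-N2. What follows is electronic energy at B3LYP-D3(BJ)/def2-SVP in the gas phase wherever nothing else is named, with each barrier counted from the minimum at the reactant end of the path, and by bond order is meant the Wiberg bond order in the IAO basis. How long is N1-N2 in the stretch of the path in which the bonds change, and what bond order does it hold there? 25% into the stretch of the path in which the bonds change, the electronic energy at B3LYP-D3(BJ)/def2-SVP in the gas phase stands at 7.5 kcal/mol above the minimum at the reactant end of the path; N1-N2 is 2.35 Å long (bond order 0.23).

Where does the transition state lie? The transition state comes at 40% of the stretch of the path in which the bonds change. How high is that transition state? The climb comes out as a 7.8 kcal/mol barrier in electronic energy above the minimum at the reactant end of the path at B3LYP-D3(BJ)/def2-SVP in the gas phase. Beside it stands a 10.2 kcal/mol barrier in electronic energy above the minimum at the reactant end of the path at ωB97M-V/def2-TZVP//B3LYP-D3(BJ)/def2-SVP in the gas phase.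

How far has the bond change come at that transition state? Judged by how far the bond change has come at the transition state, 26% (under 40% early, over 60% late), the transition state is early; the per cent of the stretch says where it lies on the way, which is another measure. Along the path the bonds change in one stage.

The atoms to look at next are once more N1 and N2. 51% into the stretch of the path in which the bonds change, the electronic energy at B3LYP-D3(BJ)/def2-SVP in the gas phase stands at 7.6 kcal/mol above the minimum at the reactant end of the path; N1-N2 is 2.05 Å long (bond order 0.45).

The point at 51% of that stretch is not the path's end: its energy stands 19.6 kcal/mol above the minimum at the product end of the path. The calculation gives a reaction energy of -12.0 kcal/mol in electronic energy between the minima at the two ends of the path at B3LYP-D3(BJ)/def2-SVP in the gas phase.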